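`O=[N+]([O-])c1ccc([N:7]=[N+:2]=[N-:4])cc1.C[Se][CH:6]=[CH2:5]`

I look at the drawing first. A para-nitrophenyl ring sits on N7, the inner end of the azide chain N7, N2, N4. A methylselanyl group sits on C6 of the alkene, and C5 is a bare methylene end. I write the whole step down: `O=[N+]([O-])c1ccc([N:7]=[N+:2]=[N-:4])cc1.C[Se][CH:6]=[CH2:5]>>C[Se][C@H:6]1[N:4]=[N:2][N:7](c2ccc([N+](=O)[O-])cc2)[CH2:5]1`.

As drawn, from left to right, this step is a 1,3-dipolar cycloaddition of an azide to an alkene.

Two bonds form, N7-C5 and N4-C6. That closes a ring of five atoms, with C6, N4, N2, N7 and C5 in it.

How high is the climb, and where does it end? The forecaster reasoned that the selenium lone pairs would raise the highest occupied orbital of the alkene. The forecaster reasoned that the nitrophenyl ring would lower the lowest unoccupied orbital of the azide. It expected the two effects to cooperate in this orientation and to ease the barrier. The forecaster reasoned that the azide must still bend, and that this should keep a barrier in place. The forecaster reasoned that trading one carbon-carbon pi bond and one nitrogen-nitrogen pi bond for two carbon-nitrogen sigma bonds should make the reaction energy negative.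

Now I need numbers, and I fix the convention. The setting, unless another is named: electronic energy, ωB97M-V/def2-TZVP//B3LYP-D3(BJ)/def2-SVP, the gas phase, with a barrier measured from the separated molecules. I begin with the bare electronic energy, where the calculation gives a barrier of 20.7 kcal/mol at ωB97M-V/def2-TZVP//B3LYP-D3(BJ)/def2-SVP in the gas phase, in electronic energy, above the separated molecules. The blind forecast of 16.0 kcal/mol for the barrier in electronic energy above the separated molecules at ωB97M-V/def2-TZVP//B3LYP-D3(BJ)/def2-SVP in the gas phase proved 4.7 kcal/mol too low.

I move on one kind of energy at a time. With zero-point energy in, I get a barrier of 21.6 kcal/mol at ωB97M-V/def2-TZVP//B3LYP-D3(BJ)/def2-SVP in the gas phase, in electronic energy with zero-point energy, above the separated molecules. The enthalpy of activation is the heat taken up in going from the separated molecules to the saddle point at constant pressure. For enthalpy I write a barrier of 21.3 kcal/mol at ωB97M-V/def2-TZVP//B3LYP-D3(BJ)/def2-SVP in the gas phase, in enthalpy, above the separated molecules. Free energy comes next, and the calculation arrives at a barrier of 33.3 kcal/mol at ωB97M-V/def2-TZVP//B3LYP-D3(BJ)/def2-SVP in the gas phase, in free energy (harmonic, 1 atm), above the separated molecules. I change the treatment of low modes and have a barrier of 34.9 kcal/mol at ωB97M-V/def2-TZVP//B3LYP-D3(BJ)/def2-SVP in the gas phase, in free energy (low modes after Grimme, 1 atm), above the separated molecules. The standard state is my final switch, and it gives a barrier of 31.5 kcal/mol at ωB97M-V/def2-TZVP//B3LYP-D3(BJ)/def2-SVP in the gas phase, in free energy (harmonic, 1 M), above the separated molecules and a barrier of 33.1 kcal/mol at ωB97M-V/def2-TZVP//B3LYP-D3(BJ)/def2-SVP in the gas phase, in free energy (low modes after Grimme, 1 M), above the separated molecules.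

Now I hold the geometries still and change the level. Keeping the structures of the saddle point and of the minima on both sides as B3LYP-D3(BJ)/def2-SVP gave them, the barrier in electronic energy above the separated molecules in the gas phase is 14.3 kcal/mol at B3LYP-D3(BJ)/def2-SVP, 18.7 kcal/mol at B3LYP/6-31G(d), 12.1 kcal/mol at B3LYP-D3(BJ)/6-31G(d) and 20.7 kcal/mol at ωB97M-V/def2-TZVP. I take the geometry's own level as my yardstick. Set against B3LYP-D3(BJ)/def2-SVP, B3LYP/6-31G(d)//B3LYP-D3(BJ)/def2-SVP raises the barrier, counted from the separated molecules, by 4.4 kcal/mol; both barriers are in electronic energy in the gas phase. The second comparison runs the same way. Set against B3LYP-D3(BJ)/def2-SVP, B3LYP-D3(BJ)/6-31G(d)//B3LYP-D3(BJ)/def2-SVP lowers the barrier, counted from the separated molecules, by 2.2 kcal/mol; both barriers are in electronic energy in the gas phase.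

Where does the step lead? I find a reaction energy of -22.4 kcal/mol at B3LYP-D3(BJ)/def2-SVP in the gas phase, in electronic energy, between the minima at the two ends of the path. The calculation has a reaction energy of -27.0 kcal/mol at ωB97M-V/def2-TZVP//B3LYP-D3(BJ)/def2-SVP in the gas phase, in electronic energy, between the minima at the two ends of the path. I also record a reaction energy of -31.2 kcal/mol at ωB97M-V/def2-TZVP//B3LYP-D3(BJ)/def2-SVP in the gas phase, in electronic energy, between the separate, relaxed molecules of the two sides. The blind forecast of -31.0 kcal/mol for the reaction energy in electronic energy between the separate, relaxed molecules of the two sides at ωB97M-V/def2-TZVP//B3LYP-D3(BJ)/def2-SVP in the gas phase proved 0.2 kcal/mol too high, which counts as a hit.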